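`CO[B:7](OC)[CH2:9]/[CH:4]=[CH:5]/Cl.c1coc([CH:2]=[O:6])n1`

Bonds to make: C5-C2 and B7-O6; bond to break: C9-B7, all in this step: `CO[B:7](OC)[CH2:9]/[CH:4]=[CH:5]/Cl.c1coc([CH:2]=[O:6])n1>>CO[B:7](OC)[O:6][C@@H:2](c1ncco1)[C@H:5](Cl)[CH:4]=[CH2:9]`. The step drawn here, read from left to right, is an allylboration of an aldehyde.

Left side first. The boron compound is the dimethyl ester of a boronic acid: B7 carries two methoxy groups and the methylene carbon C9. C9 is joined to C4, and C4 is double-bonded to C5, which bears a chlorine atom and one hydrogen. As drawn, the chlorine and C9 stand trans across that double bond. The other molecule is an aldehyde on a five-membered oxazole ring. C2 is the formyl carbon, double-bonded to O6, carrying one hydrogen and attached to the ring carbon that lies between the ring oxygen and the ring nitrogen.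

Right side: one molecule, a borate ester. B7 has three oxygens around it, the two methoxy oxygens and O6, and no carbon. O6-C2 drops to a single bond. C2 is drawn as a stereocentre carrying O6, the oxazole ring, C5 and a hydrogen. C5 is drawn as a second stereocentre, carrying the chlorine, a hydrogen, C2 and C4. C5-C4 drops to a single bond and C4-C9 rises to a double bond. C9 is the methylene end of a terminal vinyl group on C5.

A reaction energy is the difference between the separate, relaxed molecules of the two sides; both levels are run on one set of geometries, from B3LYP-D3(BJ)/def2-SVP; the energies are electronic, in the gas phase. This step's reaction energy reads -38.2 kcal/mol at B3LYP/def2-SVP and -45.1 kcal/mol at B3LYP-D3(BJ)/def2-SVP; the shift is -6.9 kcal/mol. Over 98 counted steps of this class, the median shift is -5.9 kcal/mol and eight of ten fall between -7.0 kcal/mol and -4.7 kcal/mol; this step, one of those counted, lies inside that span. Given a further step of the class, its reaction energy at B3LYP/def2-SVP less 5.9 kcal/mol stands for the one at B3LYP-D3(BJ)/def2-SVP, give or take 1.2 kcal/mol (how far the span above reaches from its median); that margin is on the change of level alone. On this step: -38.2 kcal/mol less 5.9 kcal/mol gives -44.1 kcal/mol; the value computed at B3LYP-D3(BJ)/def2-SVP is -45.1 kcal/mol; the difference, 1.0 kcal/mol, is inside the margin.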